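In the reactant `[H]/N=[CH:8]/[N:1](N)N[C:4](O)=[O:7]` the nitrogen N1 carries three groups: the imine carbon C8, a free amino group, and a second nitrogen that leads on to the carboxyl carbon C4. C4 bears a hydroxyl group and the doubly bonded oxygen O7. C8 is a formimidoyl carbon, with one hydrogen of its own and a double bond to a nitrogen that carries a hydrogen. In the product `[H]/N=[CH:8]/[O:7][C:4]1(O)N[N:1]1N` C8 sits on O7, and N1, its neighbouring nitrogen and C4 make up a ring of three atoms. C4 keeps its hydroxyl group and now has four single bonds. Reading the two drawings against each other, N1-C4 forms, C8-O7 forms, N1-C8 breaks, and C4-O7 drops to a single bond. The reacting atoms N1, C4, O7 and C8 form a ring of four atoms at the transition state.

What would one expect from these structures alone? The forecaster reasoned that O7 would act as the nucleophile and C8 as the electrophile. It reasoned that the oxygen would therefore move onto C8 while that carbon was still attached to N1. Only then was N1 expected to let go of C8, and the freed lone pair should afterwards turn toward C4. From this the forecaster inferred a path in two stages through one saddle point, an addition followed by cleavage and ring closure. The forecaster judged that the small ring and the lost conjugation of the carboxyl group would place the product well above the reactant, so the transition state should come late. The same costs, and the contortion needed within a short tether, should in the forecaster's view make the barrier high.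

Now the calculation. For all that follows, the level is B3LYP-D3(BJ)/def2-SVP in the gas phase and the energies are given in electronic energy, unless something else is named; a barrier is counted from the minimum at the reactant end of the path. For the bonds, the bond orders are of Wiberg's kind, in the IAO basis. The ring-closing contact and the migrating carbon are the two things to compare along the path, and along the path C8-O7 lags behind N1-C4. As to the sequence at C8, the blind forecast that C8-O7 would change before N1-C8 along the path does not hold: along the path N1-C8 and C8-O7 change together. The forecast that the path would run in two stages does not hold: along the path the bonds change in one stage.

Where does the top of the path lie? In the calculation the transition state lies at 44% of the stretch of the path in which the bonds change. The blind forecast that the transition state would be late holds: judged by how far the bond changes have come, the transition state is late. The height of this saddle point is a barrier in electronic energy above the minimum at the reactant end of the path at B3LYP-D3(BJ)/def2-SVP in the gas phase that comes to 97.8 kcal/mol. A single-point energy on the same geometry yields a barrier in electronic energy above the minimum at the reactant end of the path at ωB97M-V/def2-TZVP//B3LYP-D3(BJ)/def2-SVP in the gas phase that comes to 92.7 kcal/mol. Concerning the height, the blind forecast of 48.0 kcal/mol for the barrier in electronic energy above the minimum at the reactant end of the path at B3LYP-D3(BJ)/def2-SVP in the gas phase came out 49.8 kcal/mol too low.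

Just past the saddle point the thing to look at is C8, which stands between the nitrogen it leaves and the oxygen it joins: 50% into the stretch of the path in which the bonds change, the electronic energy at B3LYP-D3(BJ)/def2-SVP in the gas phase stands at 95.4 kcal/mol above the minimum at the reactant end of the path; N1-C4 is 1.45 Å long (bond order 0.82), C8-O7 is 1.60 Å long (0.69), N1-C8 is 1.83 Å long (0.40). The forecast that N1-C4 would form last does not hold: at this point that bond is ahead of C8-O7. What remains is the separation of C8 from N1 and the settling of the three-membered ring and of the new carbon-oxygen link. At the product end of the stretch the same three bonds can be inspected again: 99% into that stretch the energy stands at 65.6 kcal/mol; N1-C4 is 1.43 Å long (bond order 0.93), C8-O7 is 1.38 Å long (0.96), N1-C8 is 2.47 Å long (0.02).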